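Let us put up what the forecaster could see and what it could not. It had the two drawings, `C[C:6](C)([OH:1])[C:2]1(C)C[C:5]1=O` and `CC(C)=C(C)CC(=O)O`, the list of changing bonds, the method and the medium. It had no energy, no length and no bond order from any calculation.

We read the drawings ourselves. In the reactant C2 and C5 are two corners of a three-membered ring, and C5 carries the ketone oxygen. C2 also bears a methyl group and C6. C6 holds two methyl groups and the hydroxyl oxygen O1. In the product C5 is the carbon of a carboxylic acid group, O1 is its hydroxyl oxygen, and a methylene group stands between C5 and C2. Between the two drawings C5-C2 breaks, C6-O1 breaks, C5-O1 forms, and C2-C6 rises to a double bond. The four reacting atoms O1, C6, C2 and C5 make a ring of four at the saddle point.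

Now the reasoning from the structures alone. The forecaster reasoned that a four-centre exchange should be costly, because the forming and breaking bonds would align poorly with the orbitals involved. It reasoned that opening the small ring should make the cleavage of the ring bond easy to begin. The forecaster thought that the two methyl groups would stabilise positive character on the carbon that gives up its oxygen, and that the carbonyl carbon would readily accept the incoming oxygen. It expected the product to lie well below the reactant, which should pull the transition state toward the reactant side. Against that, the forecaster argued that the carbon-oxygen single bond would have to stretch a good deal before the new one could form. Weighing these, it guessed a barrier, and it expected the ring bond to be the more stretched of the two breaking bonds. The forecaster judged that bond breaking would be advanced while bond formation would be incomplete, so it guessed a central transition state.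

We turn to the geometry of the saddle point, where the calculation gives 1.65 Å for C5-C2 and 1.91 Å for C6-O1 and 1.71 Å for C5-O1 at the transition state. For what comes next we fix our terms: charges are IAO charges and bond orders are Wiberg bond orders in the IAO basis, at B3LYP-D3(BJ)/def2-SVP on the data set's geometries. At the saddle point the calculation gives a bond order of 0.62 for C5-C2 at the transition state, a bond order of 0.43 for C6-O1 and a bond order of 0.55 for C5-O1. The bond that becomes the alkene shows a bond order of 1.15 for C2-C6. On how far each breaking bond has come: C5-C2 has made 34% of its change in bond order, and C6-O1 has made 55% of its change in bond order. For the new bond, C5-O1 has made 50% of its change in bond order. Over the set, on average the three forming and breaking bonds stand at 46% of their change in bond order. The charges there come out as a charge of 0.25 e on C6 and a charge of -0.55 e on O1.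

Next we ask how high the saddle point stands, and for that we need a convention: energies are given in electronic energy at B3LYP-D3/TZVP in the gas phase, unless something else is named, and a barrier is counted from the reactant as the data set optimised it on its own. Bond orders and charges are ours, at B3LYP-D3(BJ)/def2-SVP on the geometries of the RGD1 data set; the energies are that set's own, at B3LYP-D3/TZVP; the set assigned the saddle point to this reaction with a trained classifier, and it reports no path followed from it at a DFT level. The data set lists this step in the opposite direction: the side told here as the reactant is the one that it lists as the product, and the barrier told here is counted from the data set's own energies of the saddle point and of that side. The calculation gives a 39.1 kcal/mol barrier in electronic energy at B3LYP-D3/TZVP in the gas phase (above the reactant as the data set optimised it on its own). For the two sides it gives a -40.8 kcal/mol reaction energy in electronic energy at B3LYP-D3/TZVP in the gas phase (between the molecules of the two sides, each as the data set optimised it on its own). For the way back we find a reverse barrier in electronic energy at B3LYP-D3/TZVP in the gas phase (above the product as the data set optimised it on its own) that comes to 79.9 kcal/mol.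

Now we go item by item. On the barrier: the blind forecast of 42.0 kcal/mol for the barrier in electronic energy at B3LYP-D3/TZVP in the gas phase (above the reactant as the data set optimised it on its own) was 2.9 kcal/mol too high. On the ring bond: the blind forecast of 2.05 Å for C5-C2 at the transition state was 0.40 Å too long. On the carbon-oxygen bond that breaks: the forecast of 1.95 Å for C6-O1 was 0.04 Å too long, which counts as a hit. On the position of the saddle point: the blind forecast that the transition state would be central holds: the transition state is central.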